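Which bonds are made and broken in the step `C/[C:8](N)=[N:9]\[CH2:5][OH:1]>>C[C:8](N)([N:9]=[CH2:5])[OH:1]`, and what barrier does the calculation give it? This step has to make one bond and break one: C8-O1 forms and C5-O1 breaks. By its class are meant the steps of two public data sets, computed anew, that share its pattern of bonds formed, broken and changed in order between the same elements. The reactant, `C/[C:8](N)=[N:9]\[CH2:5][OH:1]`, is an amidine that carries a hydroxymethyl group on its imine nitrogen. Its amidine carbon, C8, bears a methyl group and an amino group and is joined to N9 by a double bond. N9 in turn bears C5, a methylene carbon, and C5 bears the hydroxyl oxygen O1. The reacting atoms thus run in a chain C8, N9, C5, O1, with C8 and O1 at its two ends and unbonded as drawn. Both drawn molecules are open chains, with no ring anywhere in them. The methyl group and the amino group stay on C8, and the two hydrogens stay on C5. The hydroxyl hydrogen stays on O1, and the oxygen crosses as a whole hydroxyl group from C5 to C8. The drawn bond orders change as well: C8-N9 drops to a single bond, and C5-N9 rises to a double bond. At the saddle point the reacting atoms C8, N9, C5 and O1 form a ring of four atoms. The product, `C[C:8](N)([N:9]=[CH2:5])[OH:1]`, is an imine with a methylene end: C5 now bears its two hydrogens and the double bond to N9, and C8 bears four single bonds, to the methyl carbon, the amino nitrogen, O1 and N9. Counted from the minimum at the reactant end of the path: electronic energies, gas phase, geometries from B3LYP-D3(BJ)/def2-SVP throughout. Between B3LYP/def2-SVP and B3LYP-D3(BJ)/def2-SVP this step's barrier moves by -1.0 kcal/mol: from 59.7 kcal/mol to 58.7 kcal/mol. That move has a median of -0.7 kcal/mol in its class (72 steps computed alike) and runs from -1.3 kcal/mol to -0.2 kcal/mol in eight of ten: this step lies inside that span. A next step of this class computed alike: its barrier at B3LYP/def2-SVP plus the class's median, give or take 0.6 kcal/mol, is what to expect at B3LYP-D3(BJ)/def2-SVP: it held in eight of ten or more of these steps. For this step too the sum came within the allowance: 59.0 kcal/mol, 0.3 kcal/mol from its barrier at B3LYP-D3(BJ)/def2-SVP; without the median added the miss is 1.0 kcal/mol; this step is one of the 72 steps counted.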